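`Nc1nccc(-c2s[c:6]([C:8](N)=O)[c:5](-[c:10]3[c:3]([C:1](F)(F)[F:7])ccc[cH:9]3)[n:2]2)n1`

We start at the board with the groups flanking C5-C10, the bond that joins the thiazole to the phenyl ring: `Nc1nccc(-c2s[c:6]([C:8](N)=O)[c:5](-[c:10]3[c:3]([C:1](F)(F)[F:7])ccc[cH:9]3)[n:2]2)n1`. Of the four atoms beside the axis, N2 is bare, C6 bears an acyl carbon, C9 bears a hydrogen and C3 bears a trifluoromethyl group. What happens here is a turn around the bond linking two aromatic rings, through the flat form. The thiazole also carries an aminopyrimidine at its far carbon, away from this bond, and we set that ring aside for now. Both energies and geometries were produced by OrbMol v2 (a neural network potential).

The forecaster, seeing only the drawing and the motion, reasoned that each ring had a single crowded flank, and that this passage was the easier pairing, with the trifluoromethyl group against N2 and the carboxamide against the hydrogen on C9. Forcing the large groups together in the opposite pairing looked far costlier. At the start the forecaster pictured the rings well twisted, with weak conjugation between them, the amide lying almost in the thiazole plane, and the outward splay of the thiazole substituents easing contact a little. Going flat seemed to carry a cost on each flank: the fluorines pressed on the lone pair of N2, and the hydrogen on C9 ran into the amide, which had to rotate out of the thiazole plane and give up its conjugation. Splaying of the bond angles at C10 and C5 and rotation of the trifluoromethyl group were thought to relieve part of this, while regained conjugation across the biaryl bond offered a small offset. On that reasoning the forecaster committed to a moderate barrier.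

The potential was trained to match ωB97M-V/def2-TZVPD. Now we turn to the path itself and read the geometry before any energy. We keep the points of the path in a row across the board, the form it leaves on the left and the form it reaches on the right. The twist of one ring against the other goes from about 65° in the form it leaves to 1° at the saddle point and to about 65° in the form it reaches. On the twist at the start the forecaster said 62°, which is about 3° too narrow. We mark the pairing on the drawing next. At the transition state C6 faces C9 and N2 faces C3. At the transition state the dihedral angle C6-C5-C10-C3 comes to 178°. Then we go to each flank in turn. At the transition state, where C6 meets C9, C8···H9 is down to 2.24 Å. A turn about C8-C6 comes with the motion. Now we cross to the other flank. Where N2 passes C3, the nearest approach is N2···F7 at 2.67 Å. C3-C1 turns as well on the way. The torsion angle C10-C3-C1-F7 measures 61° in the transition structure. The joining bond gets its own line on the board too. C5-C10 moves from 1.48 Å through 1.49 Å in the transition state to 1.48 Å.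

Energies come last on our board. Counting starts at the first minimum, with gas-phase electronic energy. The path crosses a saddle point 8.0 kcal/mol above the start. The path was traced from a single initial conformer. For the barrier the guess was 9.5 kcal/mol, 1.5 kcal/mol too high. The end lies at 0.5 kcal/mol against the start, which counts as level. Only this passage was computed, not the one that brings C6 past C3.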